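`Clc1ccc([N:8]=[N+:2]=[N-:3])cc1.C[C:5]#[C:1]Br>>C[c:5]1[n:3][n:2][n:8](-c2ccc(Cl)cc2)[c:1]1Br`

`CC(C)(C)[N:8]=[N+:2]=[N-:3].C[C:5]#[C:1]Br>>CC(C)(C)[n:8]1[n:2][n:3][c:5](C)[c:1]1Br`

As drawn, from left to right, either reaction is a 1,3-dipolar cycloaddition of an azide to an alkyne.

What stays the same in both reactions is the alkyne, a three-carbon chain with a methyl group on C5 and a bromine atom on C1, the carbons C1 and C5 being joined by the triple bond. The azide unit is also common to the 4-chlorophenyl member and the tert-butyl member: a chain of three nitrogen atoms, N8, N2 and N3, with a formal positive charge on the central N2 and a formal negative charge on the terminal N3. In each reaction two bonds form, N8-C1 and N3-C5, and the drawing marks no bond as breaking. The one change lies in the group on N8, an atom that takes on a new bond. In the 4-chlorophenyl member, N8 carries a benzene ring through one ring carbon, with a chlorine atom on the ring carbon opposite. In the tert-butyl member, N8 carries a carbon that bears three methyl groups. Each product is a triazole, a five-membered ring of three nitrogen atoms and two carbon atoms, with bromine on C1, the methyl group on C5 and the varied group on N8.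

Which barrier is the lower is said only for gaps over 1.0 kcal/mol; all barriers here are electronic energies from one level, B3LYP-D3(BJ)/def2-SVP; one set of geometries, from the gas phase, serves both media; for either member a barrier is the height above the separated molecules.

The 4-chlorophenyl member comes to a barrier of 15.3 kcal/mol in the gas phase, the tert-butyl member to one of 16.3 kcal/mol: the two lie 1.0 kcal/mol apart, too close to call.

For the 4-chlorophenyl member the barrier in a conductor-like polarizable continuum model of acetonitrile is 17.2 kcal/mol, for the tert-butyl member it is 18.4 kcal/mol; the 4-chlorophenyl member's is the lower by 1.2 kcal/mol.

With the change of medium the 4-chlorophenyl member's barrier moves by +1.9 kcal/mol and the tert-butyl member's by +2.1 kcal/mol: the gap (the tert-butyl member's barrier less the 4-chlorophenyl member's) goes from +1.0 kcal/mol to +1.2 kcal/mol and so moves by 0.2 kcal/mol.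

Across 420 counted pairs of 327 reactions in this class, a single barrier moves by a median of 2.0 kcal/mol, the gap of a pair by a median of 0.3 kcal/mol, signs left aside; eight of ten gaps keep within 0.8 kcal/mol; of the 226 pairs whose gap is called in the gas phase, the order is kept in the conductor-like model of acetonitrile by 185, turned round by none and too close to call for 41; this pair is one of those counted.

As for a further pair of this class, what the gap is in the gas phase serves as the estimate in the conductor-like model of acetonitrile, and 0.8 kcal/mol is what eight of ten keep within; a single barrier is another matter: its median move, 2.0 kcal/mol, is at least twice the gap's, 0.3 kcal/mol; what is counted is how the change of medium carries through a pair, not the error of the continuum model.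

Here the gap moves by 0.2 kcal/mol and so lies within the 0.8 kcal/mol that eight of ten keep; the order of the two is too close to call in the gas phase and called in the conductor-like model of acetonitrile, with the 4-chlorophenyl member the lower.

How often such an estimate holds was counted on some computed cases of the class; for further cases it may hold less often.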